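Follow the step `C/[N+:6]([CH2-:8])=[CH:4]/C.c1coc(C[C:2]#[CH:9])n1>>C[N:6]1[CH2:8][C:2](Cc2ncco2)=[CH:9][C@H:4]1C` along its path from the reactant end to the product end, and say where its transition state lies and how its new bonds change.

As drawn, from left to right, this step is a 1,3-dipolar cycloaddition of an azomethine ylide to an alkyne.

At the reactant end there are two separate molecules. The ylide `[CH2-:8]/[N+:6](C)=[CH:4]\C` has a nitrogen, N6, with a positive formal charge; it carries a methyl group, a double bond to C4 and a single bond to C8. C8 is a methylene end with a negative formal charge, and C4 bears a methyl group and one hydrogen. The alkyne `[CH:9]#[C:2]Cc1ncco1` has a triple bond C9-C2. C9 is the terminal carbon with its hydrogen; C2 carries a methylene group that links it to a five-membered ring of three carbons, one oxygen and one nitrogen.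

Two bonds form in the step as drawn: C4-C9 and C8-C2. With N6 between C4 and C8, a ring of five atoms closes: N6, C8, C2, C9 and C4. C4-N6 drops to a single bond. The triple bond C9-C2 is a double bond in the product, and the two formal charges are gone.

The forming bonds C4-C9 and C8-C2 are the ones to follow. The path is followed here by energy and by bond order. What follows is electronic energy at B3LYP-D3(BJ)/def2-SVP in the gas phase, with each barrier counted from the complex of the two partners, wherever nothing else is named. Bond orders are Wiberg bond orders in the IAO basis.

Where does the transition state lie? The transition state comes at 26% of the stretch of the path in which the bonds change. The atoms to look at there are C4 and C9, then C8 and C2. 26% into the stretch of the path in which the bonds change, the electronic energy at B3LYP-D3(BJ)/def2-SVP in the gas phase stands at 4.6 kcal/mol above the complex of the two partners; C4-C9 is 2.46 Å long (bond order 0.22), C8-C2 is 2.53 Å long (0.21).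

How high does the path stand there? The calculation finds a barrier of 4.6 kcal/mol at B3LYP-D3(BJ)/def2-SVP in the gas phase, in electronic energy, above the complex of the two partners. Beside it stands a barrier of 5.9 kcal/mol at ωB97M-V/def2-TZVP//B3LYP-D3(BJ)/def2-SVP in the gas phase, in electronic energy, above the complex of the two partners.

How far have the two forming bonds come at the transition state? Early or late is judged here by the bond orders: on average the two forming bonds have come 20% of their way at the transition state (early under 40%, late over 60%), which makes it early; the place on the way, in per cent of the stretch, is a second measure.

At what place in the stretch is each bond half changed? C4-C9 is half changed at 49% of the stretch of the path in which the bonds change, and C8-C2 is half changed at 50% of that stretch.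

Do C4-C9 and C8-C2 change together or one after the other? Along the path C4-C9 and C8-C2 change together. Along the path the bonds change in one stage.

The bonds to look at once more are C4-C9 and C8-C2. 98% into the stretch of the path in which the bonds change, the electronic energy at B3LYP-D3(BJ)/def2-SVP in the gas phase stands at 62.4 kcal/mol below the complex of the two partners; C4-C9 is 1.62 Å long (bond order 0.95), C8-C2 is 1.60 Å long (0.95). The point at 98% of that stretch is not the path's end: its energy stands 15.5 kcal/mol above the minimum at the product end of the path. The step has a -77.9 kcal/mol reaction energy at B3LYP-D3(BJ)/def2-SVP in the gas phase, in electronic energy, between the minima at the two ends of the path.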